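Take the drawing and read off which groups sit on the reacting atoms: `Fc1cc(F)cc([C:1](=[O:3])[N-:7][N+:4]#[C:6]c2ccccc2)c1>>Fc1cc(F)cc(-[c:1]2[o:3][c:6](-c3ccccc3)[n:4][n:7]2)c1`. As drawn, from left to right, this step is a ring closure of an N-acyl nitrile imine to a 1,3,4-oxadiazole. What sits on C1? You find a phenyl ring with two fluorine atoms, each meta to the point of attachment, and C1 also carries O3 as its carbonyl oxygen and N7 as its third neighbour. And what sits on C6? You find a phenyl ring with no substituent, and C6 is joined to N4 by a triple bond. Now look at the chain that links those two carbons. N7 bears a formal negative charge, N4 bears a formal positive charge, and the two nitrogens are joined to each other by a single bond. You are looking at one molecule, with O3 at one end of this open chain and C6 at the other. Which bond has to form? The new bond is C6-O3, and it closes the ring. What else changes in the drawing? Write the product with localised bonds and you can see it: C1-O3 drops to a single bond, and N7-C1 rises to a double bond. C6-N4, a triple bond in the reactant, is a double bond in the product. The product carries no formal charges. How large is its new ring? It has five members. Walking round it, you meet C1, O3, C6, N4 and N7.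

A barrier is counted from the reactant at its lowest located minimum; every structure stays as optimised in the gas phase; a solvent model changes the energy alone; barriers are told in electronic energy, at B3LYP-D3(BJ)/def2-SVP. In the gas phase this step's barrier is 6.8 kcal/mol; in a conductor-like polarizable continuum model of acetonitrile it is 8.5 kcal/mol; the shift with the change of medium is +1.7 kcal/mol. Taking the 134 counted steps of the class together, the shifts centre on a median of +1.5 kcal/mol, with eight of ten inside +0.6 kcal/mol to +1.9 kcal/mol; this step, itself counted, lies within that span. With a further step of the class in view, to get the barrier in the conductor-like model of acetonitrile, add 1.5 kcal/mol to the one in the gas phase, plus or minus 0.9 kcal/mol, the farthest that the span runs from its median; the margin is as wide as the shift scatters in the class and says nothing of a model's accuracy; at 0.9 kcal/mol the margin is over half of the median's 1.5 kcal/mol: the rule says which way the barrier shifts rather than how far. This step's barrier by the rule is 6.8 kcal/mol plus 1.5 kcal/mol, which is 8.3 kcal/mol; computed in the conductor-like model of acetonitrile, the barrier is 8.5 kcal/mol; the two lie 0.2 kcal/mol apart, inside the margin; without the 1.5 kcal/mol of the rule the gap is 1.7 kcal/mol.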